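Take the step as drawn: `CC(C)/[CH:3]=[S+:6]/[O-:9].CCO[C:7]#[CH:5]>>CCO[C:7]1=[CH:5][C@H:3](C(C)C)[S:6][O:9]1`. In the partner with sulfur, C3 carries an isopropyl group and one hydrogen, S6 carries a formal positive charge, and O9, bonded to S6, carries a formal negative charge. In the partner with the triple bond, C7 carries the ethoxy group through its oxygen, and C5 carries only a hydrogen. Two bonds form, C3-C5 and O9-C7. C3-S6, drawn double, drops to a single bond, and C5-C7, drawn triple, drops to a double bond. The product holds a ring of five atoms: C7, C5, C3, S6 and O9, in that order around the ring.

The step drawn here, read from left to right, is a 1,3-dipolar cycloaddition of a sulfine (a thiocarbonyl oxide) to an alkyne. This sulfine has two forms, and this step starts from the one with the larger group on carbon across from the oxygen; its barrier and reaction energy count from that form alone.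

A sceptic stops here and asks what is still unknown. How high is the barrier of this one saddle point? Is that a single number at all, or does it depend on the kind of energy quoted? What happens to it under another level of theory? And where does the step end?

Any figure needs its terms fixed beforehand: unless the sentence names something else, read every energy as electronic energy at ωB97M-V/def2-TZVP on geometries from B3LYP-D3(BJ)/def2-SVP in the gas phase and every barrier as measured from the separated molecules. For the bare electronic energy of the saddle point, the calculation gives a barrier of 18.1 kcal/mol in electronic energy above the separated molecules at ωB97M-V/def2-TZVP//B3LYP-D3(BJ)/def2-SVP in the gas phase.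

Is that the whole of it? Zero-point motion is the next thing to ask about. With it the saddle point has a barrier of 18.9 kcal/mol in electronic energy with zero-point energy above the separated molecules at ωB97M-V/def2-TZVP//B3LYP-D3(BJ)/def2-SVP in the gas phase. Next comes a barrier of 18.5 kcal/mol in enthalpy above the separated molecules at ωB97M-V/def2-TZVP//B3LYP-D3(BJ)/def2-SVP in the gas phase. Free energy is the next test, and its harmonic form brings a barrier of 31.6 kcal/mol in free energy (harmonic, 1 atm) above the separated molecules at ωB97M-V/def2-TZVP//B3LYP-D3(BJ)/def2-SVP in the gas phase. What of the low modes? Their treatment brings a barrier of 32.4 kcal/mol in free energy (low modes after Grimme, 1 atm) above the separated molecules at ωB97M-V/def2-TZVP//B3LYP-D3(BJ)/def2-SVP in the gas phase.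

One choice remains open, the reference state. The standard state of a free energy for dissolved molecules is the fixed concentration to which every species is referred. The harmonic form then comes to a barrier of 29.7 kcal/mol in free energy (harmonic, 1 M) above the separated molecules at ωB97M-V/def2-TZVP//B3LYP-D3(BJ)/def2-SVP in the gas phase. The low-mode form comes to a barrier of 30.5 kcal/mol in free energy (low modes after Grimme, 1 M) above the separated molecules at ωB97M-V/def2-TZVP//B3LYP-D3(BJ)/def2-SVP in the gas phase.

What becomes of the figure under another method, with the structures left alone? Level after level on the same structures (the saddle point and the minima on both sides, from B3LYP-D3(BJ)/def2-SVP), the barrier in electronic energy above the separated molecules in the gas phase reads 6.3 kcal/mol at B3LYP-D3(BJ)/def2-SVP, 10.2 kcal/mol at M06-2X/6-31G(d), 17.5 kcal/mol at M06-2X/def2-TZVP and 18.1 kcal/mol at ωB97M-V/def2-TZVP. Taken singly, going from B3LYP-D3(BJ)/def2-SVP to M06-2X/6-31G(d)//B3LYP-D3(BJ)/def2-SVP, in electronic energy in the gas phase, raises the barrier, counted from the separated molecules, by 3.9 kcal/mol, and going from B3LYP-D3(BJ)/def2-SVP to M06-2X/def2-TZVP//B3LYP-D3(BJ)/def2-SVP, in electronic energy in the gas phase, raises the barrier, counted from the separated molecules, by 11.2 kcal/mol.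

One question about the barrier is left: what does a surrounding continuum do to it? The calculation tries two models in each of two media. For the one medium, at B3LYP-D3(BJ)/def2-SVP, in electronic energy, a conductor-like polarizable continuum model of acetonitrile in place of the gas phase raises the barrier, counted from the separated molecules, by 3.9 kcal/mol, and at B3LYP-D3(BJ)/def2-SVP, in electronic energy, the SMD (solvation model based on density) continuum model of acetonitrile in place of the gas phase raises the barrier, counted from the separated molecules, by 3.4 kcal/mol. For the other, at B3LYP-D3(BJ)/def2-SVP, in electronic energy, a conductor-like polarizable continuum model of toluene in place of the gas phase raises the barrier, counted from the separated molecules, by 2.2 kcal/mol, and at B3LYP-D3(BJ)/def2-SVP, in electronic energy, the SMD (solvation model based on density) continuum model of toluene in place of the gas phase raises the barrier, counted from the separated molecules, by 1.9 kcal/mol.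

Where does the path lead? The step has a -59.5 kcal/mol reaction energy in electronic energy between the minima at the two ends of the path at ωB97M-V/def2-TZVP//B3LYP-D3(BJ)/def2-SVP in the gas phase. The same path has a -68.0 kcal/mol reaction energy in electronic energy between the minima at the two ends of the path at B3LYP-D3(BJ)/def2-SVP in the gas phase.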